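The azide `C[Si](C)(C)N=[N+]=[N-]` carries a trimethylsilyl group on one end of its chain of three nitrogen atoms. In the labelled drawing `C[Si](C)(C)[N:4]=[N+:1]=[N-:3]` the silicon-bearing nitrogen is N4, the central atom with the formal positive charge is N1, and the open end with the formal negative charge is N3. The alkyne `C#CBr`, labelled `Br[C:6]#[CH:8]`, has a bromine atom on C6 and a hydrogen atom on C8. The product `C[Si](C)(C)[n:4]1[n:1][n:3][cH:8][c:6]1Br` is a ring of five atoms in which the silyl-bearing nitrogen and the bromine-bearing carbon are neighbours.

Reading reactants against product gives the list of events. N4-C6 forms, and N3-C8 forms. The triple bond C6-C8 is drawn in the product as part of the ring's conjugated system, and the two nitrogen-nitrogen links N4-N1 and N1-N3 are redrawn in the same way. At the transition state the reacting atoms N4, N1, N3, C8 and C6 form a ring of five atoms.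

The drawing leaves several things open. The two new bonds join unlike ends: one links the substituted nitrogen to the brominated carbon, the other links the free nitrogen terminus to the carbon that bears hydrogen. Do these two bonds change together or one after the other? Where on the path does the transition state lie, and how high is it? How long are the two contacts on either side of it?

Two conventions are needed for what comes next. On the electronic descriptors, charges are IAO charges and bond orders are Wiberg bond orders in the IAO basis. On the energies, unless something else is named, an energy here is an electronic energy at B3LYP-D3(BJ)/def2-SVP in the gas phase, and a barrier is counted from the complex of the two partners.

The path is taken from the reactant end. The quantities to look at on the climb are the two nitrogen-carbon distances, each with its bond order, and the energy that goes with them: at 25% of the stretch of the path in which the bonds change the electronic energy at B3LYP-D3(BJ)/def2-SVP in the gas phase is 20.5 kcal/mol above the complex of the two partners, with N4-C6 at 2.21 Å (bond order 0.23), N3-C8 at 2.24 Å (0.24).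

As to the location of the saddle point, the transition state lies at 31% of the stretch of the path in which the bonds change. For the height of the climb the calculation gives a barrier in electronic energy above the complex of the two partners at B3LYP-D3(BJ)/def2-SVP in the gas phase that comes to 21.0 kcal/mol. A single-point evaluation on the same geometries returns a barrier in electronic energy above the complex of the two partners at ωB97M-V/def2-TZVP//B3LYP-D3(BJ)/def2-SVP in the gas phase that comes to 25.2 kcal/mol.

Beyond the saddle point the same two contacts remain the thing to watch, now on the product side of the path, and the energy is again counted from the same complex: at 75% of the stretch of the path in which the bonds change the electronic energy at B3LYP-D3(BJ)/def2-SVP in the gas phase is 18.1 kcal/mol below the complex of the two partners, with N4-C6 at 1.69 Å (bond order 0.91), N3-C8 at 1.70 Å (0.96).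

That leaves the question of sequence between the substituted and the unsubstituted ends, and in the computed bond orders along the path N4-C6 and N3-C8 change together.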